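`CO/[CH:3]=[CH:8]/[CH:6]=[CH2:9].CN1C(=O)[CH:2]=[CH:1]C1=O`

The bonds to be made are C9-C2 and C3-C1, and no single bond has to be broken: `CO/[CH:3]=[CH:8]/[CH:6]=[CH2:9].CN1C(=O)[CH:2]=[CH:1]C1=O>>CO[C@@H:3]1[CH:8]=[CH:6][CH2:9][C@H:2]2C(=O)N(C)C(=O)[C@@H:1]12`. As drawn, from left to right, this step is a Diels-Alder reaction. The diene is an open chain of four carbons, C3, C8, C6 and C9, with double bonds between C3 and C8 and between C6 and C9, linked by the single bond C6-C8. Its end C3 bears a methoxy group and one hydrogen, while C9 is an unsubstituted methylene end. The dienophile is a cyclic imide, a five-membered ring of four carbons and one nitrogen, and the nitrogen bears a methyl group. C2 and C1 are joined by a double bond, and each bears one hydrogen and one carbonyl carbon of that ring. C8-C3, C9-C6 and C2-C1 each drop to a single bond, and C6-C8 rises to a double bond. The product holds a new six-membered carbon ring, fused to the imide ring at C2-C1. In it, C3 bears the methoxy group, one hydrogen and the new bond to C1, and C9 is a ring methylene bonded to C2. One level throughout, B3LYP-D3(BJ)/def2-SVP, gas phase, geometries and harmonic frequencies included; in this class two molecules meet at the saddle point; each barrier is taken from the separated molecules. The transition state computed for this step is the exo one; the endo one lies lower in energy. No vibration is ever at rest; what all of them keep at absolute zero is the zero-point energy, and its change enters the barrier. +1.3 kcal/mol: that is the correction of this step, whose barrier is 5.9 kcal/mol in electronic energy and 7.2 kcal/mol with zero-point energy. Among 3,922 steps of this class the correction runs from +1.3 kcal/mol to +2.1 kcal/mol in four cases of five, with +1.7 kcal/mol as its median; the step told here lies at the lower end of that range. On a further step of the class add 1.7 kcal/mol to the electronic barrier and keep a margin of 0.4 kcal/mol: that held in at least four of five counted steps. For this step the sum is 7.6 kcal/mol, the computed barrier 7.2 kcal/mol: a gap of 0.4 kcal/mol, inside the margin. With the geometries unchanged, a better level, ωB97M-V/def2-TZVP, gives this step an electronic barrier of 14.3 kcal/mol.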